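`F[C:2]1=[CH:9][C@H:6]2O[C@@H:7]1[CH:8]=[CH:1]2>>F[C:2]#[CH:9].o1[cH:6][cH:1][cH:8][cH:7]1`

`CC(C)O[C:2]1=[CH:9][C@H:6]2O[C@@H:7]1[CH:8]=[CH:1]2>>CC(C)O[C:2]#[CH:9].o1[cH:6][cH:1][cH:8][cH:7]1`

The pair shown is made of two reactions of a single class: from left to right as drawn, a retro-Diels-Alder loss of an alkyne from a 7-oxanorbornadiene to a furan each time.

Both the fluoro member and the isopropoxy member have one bicyclic molecule on the left-hand side, in which an oxygen bridge spans C6 and C7. Two carbon bridges also link C6 and C7, one through C9 and C2, the other through C1 and C8, and each of these is drawn with a double bond. The right-hand side of each reaction holds two molecules: furan, identical in both, and an alkyne built on C2 and C9. Two single bonds of the left-hand side are gone on the right, C6-C9 and C7-C2. C2-C9 is a double bond on the left and a triple bond on the right. C1-C8 drops to a single bond. C6-C1 rises to a double bond, and C8-C7 rises to a double bond, both in the furan ring. The one group that is changed stands on C2: fluorine in the fluoro member, an isopropoxy group joined through its oxygen in the isopropoxy member. On the left-hand side the group sits directly on C2, an atom of the C7-C2 bond and of the C2-C9 bond. On the right-hand side it sits on C2 of the alkyne, directly on the triple bond, and the furan carries neither group.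

The four reaction energies are computed at B3LYP-D3(BJ)/def2-SVP for the gas phase; neither kind of energy has structures of its own: structures and harmonic frequencies are those of B3LYP-D3(BJ)/def2-SVP; a difference of 1.0 kcal/mol or less is too close to call; above that, the lower reaction energy is the more negative or less positive one; either member's reaction energy is a difference between the separate, relaxed molecules of the two sides: right-hand side less left-hand side; free energy is meant at 298.15 K, with each molecule as an ideal gas at 1 atm; two product molecules have more free motion than the one reactant had, and only the free energy counts that gain of entropy.

In electronic energy the fluoro member shows a reaction energy of 23.4 kcal/mol, the isopropoxy member one of 19.1 kcal/mol, so that the isopropoxy member lies 4.3 kcal/mol lower.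

Taken in free energy, the reaction energy is 8.7 kcal/mol in the fluoro member's case and 2.4 kcal/mol in the isopropoxy member's: a difference of 6.3 kcal/mol, and the isopropoxy member lies lower.

Run the isopropoxy member's reaction forwards and the fluoro member's backwards, on paper: the energy of that exchange is the isopropoxy member's reaction energy less the fluoro member's.

Between electronic energy and free energy the shifts in reaction energy are -14.7 kcal/mol for the fluoro member, -16.7 kcal/mol for the isopropoxy member; that takes the difference from -4.3 kcal/mol to -6.3 kcal/mol: a change of 2.0 kcal/mol.

The count for this class covers 202 pairs built from 157 reactions: signs aside, the median is 15.3 kcal/mol for a reaction energy's shift and 0.3 kcal/mol for a difference's change, and 1.3 kcal/mol bounds the change in eight pairs out of ten; 108 pairs can be ranked in electronic energy, and in free energy the ranking is unchanged in 94, reversed in none and lost, as too close, in 14; this pair was itself counted.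

For a pair of the class that was not counted, take the difference in free energy to be its value in electronic energy: within 1.3 kcal/mol of that value eight times out of ten; the ranking is kept in 94 of 108 ranked pairs; one reaction energy alone shifts by 15.3 kcal/mol in the median, at least double the 0.3 kcal/mol of a difference; the 1.3 kcal/mol reflects how the differences scatter, not how accurate the harmonic treatment is.

The rule, applied to this pair, misses by 2.0 kcal/mol, outside the 1.3 kcal/mol allowed; the isopropoxy member stays the lower member, in electronic energy and in free energy.

How often such an estimate holds was counted on some computed cases of the class; for further cases it may hold less often.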